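Let me take this one slowly. The forecaster could see the two structures, `C[c:3]1ccn([CH3:6])[n:9]1` and `[CH2-][n+]1ccc(C)[nH]1`, the list of bonds that change, and the method. It could see no energy, no length, no charge. I put myself in the same seat for a moment.

What do the drawings say? A five-membered ring with two neighbouring nitrogens. One nitrogen carries a methyl group, and C6 is its carbon. The other nitrogen is N9, and it is bonded to C3, which carries a second methyl group. H6 starts on C6. In the product the former H6 sits on N9. C6-H6 breaks. N9-H6 forms. C6 is drawn with a negative formal charge in the product, and the nitrogen it hangs on is drawn positive. C6, that nitrogen, N9 and H6 make a ring of four atoms at the transition state. That is all the drawings give me.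

Now the forecaster's chain. The forecaster reasoned, mistakenly, that nothing in the molecule would steady the separated charges of the product, whose ring in fact shares the positive charge between its two nitrogens. It thought that the carbanion would get some electrostatic relief from the neighbouring cationic nitrogen, but wrongly held that it would find no delocalisation into the ring; the product is an azomethine ylide, whose carbanion can conjugate with the ring. On the forecaster's premises, the product was expected to lie high above the starting pyrazole. From such a climb the forecaster inferred a saddle point that would look like the product. It expected the bond from carbon to hydrogen to be largely gone there, and it expected the bond from nitrogen to hydrogen to be mostly made. For the height the forecaster argued that pulling a hydrogen off a plain methyl carbon should be hard. It held that a four-membered array would forbid a linear transfer. It judged that a neutral azole nitrogen would take up the hydrogen poorly. These three points should, in the forecaster's view, pile up into the barrier it guessed.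

Good. Now I open the calculation, geometry to begin with. H6 sets out from C6-H6 at 1.10 Å at the reactant end of the path. At the saddle point the calculation gives 1.16 Å for N9-H6 and 1.78 Å for C6-H6 at the transition state. The journey of H6 ends with N9-H6 at 1.01 Å at the product end of the path.

How far has the bonding gone? A word on the yardstick: the bond orders are of Wiberg's kind, in the IAO basis and the charges are IAO charges, at B3LYP-D3(BJ)/def2-SVP. The calculation finds C6-H6 with a bond order of 0.31 at the transition state and N9-H6 with a bond order of 0.59. On the average, the two forming and breaking bonds have made 67% of their change in bond order on average. On the timing, along the path C6-H6 and N9-H6 change together. On the shape, the path runs in two stages through a single transition state, with no minimum between them. The ring takes part as well, and the calculation gives C3-N9 with a bond order of 1.35 at the transition state.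

Where does the charge sit? The calculation starts with a charge of -0.27 e on C6 at the reactant end of the path and arrives at a charge of -0.59 e on C6 at the transition state. For the moving hydrogen it gives a charge of 0.26 e on H6, and for its new partner a charge of -0.15 e on N9.

Now I need energies, and a convention for them: the level is ωB97M-V/def2-TZVP//B3LYP-D3(BJ)/def2-SVP in the gas phase and the energies are given in electronic energy, unless something else is named; a barrier is counted from the minimum at the reactant end of the path. The calculation gives a reaction energy of 59.0 kcal/mol in electronic energy between the minima at the two ends of the path at ωB97M-V/def2-TZVP//B3LYP-D3(BJ)/def2-SVP in the gas phase. For the climb it gives a barrier of 69.9 kcal/mol in electronic energy above the minimum at the reactant end of the path at ωB97M-V/def2-TZVP//B3LYP-D3(BJ)/def2-SVP in the gas phase.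

I go through the guesses one at a time. On the height: the blind forecast of 71.0 kcal/mol for the barrier in electronic energy above the minimum at the reactant end of the path at ωB97M-V/def2-TZVP//B3LYP-D3(BJ)/def2-SVP in the gas phase came out 1.1 kcal/mol too high, which counts as a hit. On the place of the saddle point: the blind forecast that the transition state would be late holds: the saddle point is late. On the new bond: the blind forecast of 1.32 Å for N9-H6 at the transition state came out 0.16 Å too long. On the old bond: the forecast of 1.42 Å for C6-H6 came out 0.36 Å too short.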